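What stands on and next to the reacting atoms can be read from the reaction as drawn: `C/[N:3]=[C:5](\c1cc(F)cc(F)c1)[O:1][c:7]1ccccc1>>C[N:3]([C:5](c1cc(F)cc(F)c1)=[O:1])[c:7]1ccccc1`.

The step drawn here, read from left to right, is a Chapman rearrangement.

What does the reactant hold? N3 carries a methyl group and is joined by a double bond to C5. C5 has two further neighbours: O1 and an aryl ring with two fluorine atoms, each meta to the ring carbon bonded to C5. O1 links C5 to C7. C7 is a ring carbon of an unsubstituted phenyl group and bears no hydrogen. The molecule is an aryl imidate, and it carries no formal charge as drawn.

Which bonds change, and between which atoms? C7-O1 breaks and C7-N3 forms, so the phenyl group passes from O1 to N3. These two atoms are both attached to C5, and the shift therefore spans the chain O1, C5, N3. In the same step O1-C5 rises to a double bond and C5-N3 drops to a single bond.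

What stays untouched? The phenyl ring remains whole, and C7 is its one atom with a new neighbour. The methyl group and the fluorinated ring keep all their bonds. No bond to hydrogen forms or breaks anywhere in the step.

What is new in the product? The structure `C[N:3]([C:5](=[O:1])c1cc(F)cc(F)c1)[c:7]1ccccc1` is a tertiary amide and an isomer of the reactant, with a carbonyl group at C5. N3 now bears the methyl group, the phenyl group and C5, while O1 is bonded to C5 alone.

Gas phase, electronic energies, barriers from the reactant at its lowest located minimum; the geometries come from B3LYP-D3(BJ)/def2-SVP.

The barrier of this step: 40.1 kcal/mol at B3LYP/def2-SVP; 40.3 kcal/mol at B3LYP-D3(BJ)/def2-SVP; the move, +0.2 kcal/mol.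

Eight of ten of the 117 steps of its class computed alike show a move between -1.6 kcal/mol and +0.2 kcal/mol, with a median of -0.3 kcal/mol: this step lies at the upper edge of that span.

A small median move, -0.3 kcal/mol: what counts on a next step of this class computed alike is the allowance, 1.3 kcal/mol around the barrier at B3LYP/def2-SVP with the median added: it held in eight of ten or more of these steps.

This step's own sum, 39.8 kcal/mol, misses its barrier at B3LYP-D3(BJ)/def2-SVP by 0.5 kcal/mol: within the allowance; taken as it is, the barrier at B3LYP/def2-SVP misses that at B3LYP-D3(BJ)/def2-SVP by 0.2 kcal/mol; this step is itself among the 117 steps counted.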